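Bonds first, so here is the step to stare at: `[Au+:1]<-1(<-[C]2N(c3c(C)cc(cc3C)C)CCN2c2c(cc(cc2C)C)C)<-[C:4](C[NH:5][C:3](CSCC(=[O:2])Nc2nc(-c3ccc(cc3)Cl)cs2)=[O:6])#[CH:7]1>>[Au:1](/[CH:7]=[C:4]1/[O:6][C:3](CSCC(=[O:2])Nc2nc(cs2)-c2ccc(Cl)cc2)=[NH+:5]C1)<-[C]1N(c2c(C)cc(cc2C)C)CCN1c1c(C)cc(cc1C)C`
As the drawing has it, C4-O6 forms while Au1-C4 breaks.
Energies and geometries come from OrbMol v2, which is a neural network potential.
Arrows mark ligand atoms that lend electrons to the metal, and arrows from neighbouring carbons stand for one side-on hold.
At the start Au1 bears a dimesityl imidazolidinylidene carbene, and the other partner on the gold is the alkyne C4-C7, with a hydrogen on its end carbon C7.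
Off C4 runs a methylene to the amide nitrogen, which carries H5; C3 is the amide carbon holding O6.
Beyond C3 comes a thioether chain, then a second amide with O2 on its carbon, and last a thiazole ring bearing a chlorophenyl group.
What happens here is the closure of a five-membered ring by an amide oxygen on a gold-bound alkyne.
Ring members, for my own notes: C4, O6, C3, the nitrogen and the methylene carbon.
In the end drawing, Au1 sits on C7 and the carbene, C4 and C7 share an alkene, C3-O6 is a single bond, C3-N5 is a double bond, and the positive sign is on the ring nitrogen, which still carries H5.
The system holds a single positive charge overall, with no counterion.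
This is a single step of the cycle, from a complex taken as already formed.
The drawing leaves plenty open, though.
How far has the new ring bond come at the top, and how much has the gold let go of C4 by then?
Does the gold slide onto C7, and what happens to the alkyne and the amide carbonyl along the way?
Does H5 keep its contact with O2?
C4-O6 is 2.06 Å at the top and 1.48 Å at the finish.
Au1-C4 goes from 2.24 Å through 2.61 Å at the top to 2.90 Å.
Au1-C7 is 2.22 Å at the outset, 2.10 Å at the top and 2.05 Å at the finish.
The angle Au1-C7-C4 reads 99° at the top, against 75° at the outset and 117° at the finish.
C7-C4 measures 1.25 Å at the top, against 1.22 Å at the outset and 1.31 Å at the finish.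
O6-C3 moves from 1.21 Å through 1.23 Å at the top to 1.29 Å.
The contact H5···O2 reads 2.4 Å at the top, against 2.0 Å at the outset and 2.2 Å at the finish.
OrbMol v2 approximates ωB97M-V/def2-TZVPD; a small network trained at this level on similar steps corrected the electronic energies.
Now for the energies.
The measure is gas-phase electronic energy, from the starting form.
Going forward, the step faces an 8.4 kcal/mol barrier.
The path was traced from a single initial conformer.
The second minimum sits 4.3 kcal/mol below the first, and the finish faces a barrier of 12.7 kcal/mol for the way back.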